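`CC[C:2]([CH:3]=[CH2:4])=[CH2:9].O=C[C:1](Cl)=[CH2:6]`

Look first at the ring of six atoms in which the bonds change: the reacting atoms form it, with C4, C3, C2 and C9 coming from the diene `CC[C:2]([CH:3]=[CH2:4])=[CH2:9]`, and C1 and C6 from `O=C[C:1](Cl)=[CH2:6]`. What do you see on those atoms? C2 carries the ethyl group, C1 carries the chlorine and the aldehyde group, and C6 is a methylene end, as are C4 and C9.

Now read the changes off the drawing. C3-C2 rises to a double bond. C4-C3 drops to a single bond, and C2-C9 drops to a single bond. The double bond C1-C6 of the second molecule drops to a single bond as well.

Where is the fork, then? Two bonds form, and you have two ways to pair the ends. On the para paths, C4-C1 and C9-C6 are the new bonds, as in `CC[C:2]([CH:3]=[CH2:4])=[CH2:9].O=C[C:1](Cl)=[CH2:6]>>CC[C:2]1=[CH:3][CH2:4][C@:1](Cl)(C=O)[CH2:6][CH2:9]1`. On the meta paths, C4-C6 and C9-C1 are the new bonds, as in `CC[C:2]([CH:3]=[CH2:4])=[CH2:9].O=C[C:1](Cl)=[CH2:6]>>CC[C:2]1=[CH:3][CH2:4][CH2:6][C@@:1](Cl)(C=O)[CH2:9]1`. Each pairing then goes by two names, endo and exo, with the same bonds changing. Endo para gives `CCC1=CC[C@](Cl)(C=O)CC1`, exo para gives `CCC1=CC[C@@](Cl)(C=O)CC1`, endo meta gives `CCC1=CCC[C@@](Cl)(C=O)C1` and exo meta gives `CCC1=CCC[C@](Cl)(C=O)C1`. Within each pairing the endo and exo products are drawn as mirror images, but the hand you see is arbitrary: each path gives both enantiomers.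

That leaves you with four paths and three questions. What do the new bonds look like at each transition state? How high is each barrier? And do the barriers single out one path?

One convention before we start: the bond orders are of Wiberg's kind, in the IAO basis, at B3LYP-D3(BJ)/def2-SVP.

Take the endo para path. How far apart are the reacting ends at its saddle point? The calculation finds C4-C1 at 2.69 Å and C9-C6 at 2.03 Å at the transition state of the endo para path, and on average the two forming bonds stand at 32% of their change in bond order. What does the climb to that structure come to? Barriers are counted from the separated molecules; unless something else is named they are given in electronic energy, in the gas phase, at ωB97M-V/def2-TZVP//B3LYP-D3(BJ)/def2-SVP. This path has a barrier of 14.1 kcal/mol in electronic energy above the separated molecules at ωB97M-V/def2-TZVP//B3LYP-D3(BJ)/def2-SVP in the gas phase on the endo para path.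

The endo meta path pairs the ends the other way. Its optimised structure has C4-C6 at 2.00 Å and C9-C1 at 2.67 Å at the transition state of the endo meta path, and on average the two forming bonds stand at 33% of their change in bond order. For the energy, you get a barrier of 14.7 kcal/mol in electronic energy above the separated molecules at ωB97M-V/def2-TZVP//B3LYP-D3(BJ)/def2-SVP in the gas phase on the endo meta path.

Turn to the exo names. The computed saddle point shows C4-C6 at 2.02 Å and C9-C1 at 2.61 Å at the transition state of the exo meta path, and on average the two forming bonds stand at 34% of their change in bond order. That path comes to a barrier of 16.0 kcal/mol in electronic energy above the separated molecules at ωB97M-V/def2-TZVP//B3LYP-D3(BJ)/def2-SVP in the gas phase on the exo meta path.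

Now the exo para path. In the calculation you meet C4-C1 at 2.67 Å and C9-C6 at 2.04 Å at the transition state of the exo para path, and on average the two forming bonds stand at 33% of their change in bond order. Here you have a barrier of 15.6 kcal/mol in electronic energy above the separated molecules at ωB97M-V/def2-TZVP//B3LYP-D3(BJ)/def2-SVP in the gas phase on the exo para path.

What is the spread over the four? You are looking at a range of 1.9 kcal/mol between the lowest and the highest value of the barrier in electronic energy above the separated molecules at ωB97M-V/def2-TZVP//B3LYP-D3(BJ)/def2-SVP in the gas phase in the series.

Do the barriers single out one path? Set the two endo paths side by side: the barrier in electronic energy above the separated molecules at ωB97M-V/def2-TZVP//B3LYP-D3(BJ)/def2-SVP in the gas phase of the endo para path and that of the endo meta path lie 0.6 kcal/mol apart, which counts as about the same. For that pair, the endo para path and the endo meta path lie too close to name a winner.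

And the exo paths? Going from the exo para path to the endo para path lowers the barrier in electronic energy above the separated molecules at ωB97M-V/def2-TZVP//B3LYP-D3(BJ)/def2-SVP in the gas phase by 1.5 kcal/mol, from 15.6 kcal/mol to 14.1 kcal/mol. The exo meta path gives the second comparison: going from the exo meta path to the endo para path lowers the barrier in electronic energy above the separated molecules at ωB97M-V/def2-TZVP//B3LYP-D3(BJ)/def2-SVP in the gas phase by 1.9 kcal/mol, from 16.0 kcal/mol to 14.1 kcal/mol.

What sets the transition states apart? Ask which new bond has come further in each. C9-C6 is further along than C4-C1 at the transition state of the endo para path, and at the transition state of the endo meta path, C9-C1 is less advanced than C4-C6. On the exo side, at the transition state of the exo para path, C4-C1 is less advanced than C9-C6, and at the transition state of the exo meta path, C9-C1 is less advanced than C4-C6.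

How evenly do the two bonds form? For the endo paths you find a synchronicity of 0.51 at the transition state of the endo para path and a synchronicity of 0.52 at the transition state of the endo meta path. For the exo paths you find a synchronicity of 0.58 at the transition state of the exo meta path and a synchronicity of 0.54 at the transition state of the exo para path.

And where along the way do these saddle points stand? The transition state is early in all four paths.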